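`C/[N:5]=[CH:6]/[CH:2]=[CH:3]\[O:8][C:9](=O)c1ccc(Br)cc1`

N5-C9 forms and O8-C9 breaks in the reaction drawn as `C/[N:5]=[CH:6]/[CH:2]=[CH:3]\[O:8][C:9](=O)c1ccc(Br)cc1>>C[N:5](/[CH:6]=[CH:2]\[CH:3]=[O:8])[C:9](=O)c1ccc(Br)cc1`. As drawn, from left to right, this step is a 1,5-shift of an acyl group from oxygen to nitrogen. The reactant is an open chain in which N5 carries a methyl group and is double-bonded to C6. C6 is singly bonded to C2, C2 is double-bonded to C3, and C3 is singly bonded to O8; each of these three carbons bears one hydrogen. The N5 end of the chain is an imine. O8 is the singly bonded oxygen of an enol ester, and its partner C9 is the carbonyl carbon of a benzoyl group whose benzene ring bears bromine para to C9. The three neighbours of C9 in the reactant are O8, the carbonyl oxygen and a ring carbon. N5-C6 drops to a single bond, C6-C2 rises to a double bond, C2-C3 drops to a single bond, and C3-O8 rises to a double bond. The product is an open chain as well. Its N5 is an amide nitrogen with three carbon neighbours: the methyl carbon, C6 and C9, which is the amide carbonyl carbon. C6 and C2 make up an alkene that links this nitrogen to C3, and C3 with O8 is an aldehyde group. The energies are electronic, in the gas phase; the geometries come from B3LYP-D3(BJ)/def2-SVP and stay the same at both levels; by reaction energy is meant the difference between the reactant and the product, each at its lowest located minimum. From B3LYP-D3(BJ)/def2-SVP to B3LYP-D3(BJ)/def2-TZVP this step's reaction energy goes from -4.6 kcal/mol to -2.4 kcal/mol, a shift of +2.2 kcal/mol. Over 156 counted steps of this class, the shift has a median of +1.5 kcal/mol, eight of ten from +0.6 kcal/mol to +2.4 kcal/mol; this step is among those counted and lies inside that span. Given a further step of the class, add 1.5 kcal/mol to its reaction energy at B3LYP-D3(BJ)/def2-SVP to estimate the one at B3LYP-D3(BJ)/def2-TZVP; the margin is 0.9 kcal/mol, as far as that span reaches from the median; such a margin covers the move from one level to the other and says nothing of the error left at the second. Worked on this step, -4.6 kcal/mol plus 1.5 kcal/mol makes -3.1 kcal/mol, where B3LYP-D3(BJ)/def2-TZVP gives -2.4 kcal/mol, 0.7 kcal/mol away, inside the margin.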